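Same starting structures, two ways out. I write down both ring openings: `C[Si](C)(C)C[C@@H:6]1[C:7](=O)[CH:9]=[C:2]1Cl>>C[Si](C)(C)C/[CH:6]=[C:2](/Cl)[CH:9]=[C:7]=O` on the E-alkene path and `C[Si](C)(C)C[C@H:6]1[C:7](=O)[CH:9]=[C:2]1Cl>>C[Si](C)(C)C/[CH:6]=[C:2](\Cl)[CH:9]=[C:7]=O` on the Z-alkene path. The two starting structures are drawn as mirror images, but either enantiomer can take either path.

I read the starting molecule. It is a four-membered ring ketone. C7 is the carbonyl carbon. C9 carries one hydrogen and is doubly bonded to C2. C2 carries the chlorine. C6 carries the trimethylsilylmethyl group and is bonded to both C2 and C7.

Now the bonds. C7-C6 breaks, and with it the ring opens. C2-C6 rises to a double bond. C7-C9 rises to a double bond. C9-C2 drops to a single bond. C7 ends with double bonds to C9 and to oxygen, so the open chain has a ketene end. The chlorine stays on C2, and the silyl group stays on its carbon.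

These bond changes are the same on both paths. The fork lies in the name of the new alkene. I look across C2-C6 in each product. The E-alkene has the chlorine trans to the silylmethyl chain. The Z-alkene has them cis.

I commit to the questions that stay open. How far has the breaking bond gone at each transition state? How high is each barrier? Which path does the calculation favour? What reaction energy does each product have?

For the breaking bond, one convention: by bond order is meant the Wiberg bond order in the IAO basis, at B3LYP-D3(BJ)/def2-SVP. I follow the E-alkene path to its saddle point. There, C7-C6 has made 59% of its change in bond order at the E-alkene transition state. I do the same on the other path, and C7-C6 has made 54% of its change in bond order at the Z-alkene transition state. Where does each saddle point stand between its two ends? The transition state is central in both paths.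

Now I need energies, and I fix the convention once: the level is ωB97M-V/def2-TZVP//B3LYP-D3(BJ)/def2-SVP in the gas phase and the energies are given in electronic energy, unless something else is named; a barrier is counted from the reactant at its lowest located minimum. I set the two barriers side by side. In the calculation, from the E-alkene path to the Z-alkene path the barrier in electronic energy above the reactant at its lowest located minimum at ωB97M-V/def2-TZVP//B3LYP-D3(BJ)/def2-SVP in the gas phase goes down by 5.4 kcal/mol, from 30.7 kcal/mol to 25.3 kcal/mol. With both barriers written down, I state the verdict: the Z-alkene path is favoured over the E-alkene path, of the paths computed.

Next I turn to the far end of each path. The two products carry the same atoms and the same bonds, and they part only in the arrangement around the new alkene. I compare them: the reaction energy in electronic energy between the reactant and the product, each at its lowest located minimum at ωB97M-V/def2-TZVP//B3LYP-D3(BJ)/def2-SVP in the gas phase on the E-alkene path, -0.8 kcal/mol, is higher than that on the Z-alkene path, -2.6 kcal/mol.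

I go back to the two transition states for a final reading, with the geometries' own functional this time: the barrier in electronic energy above the reactant at its lowest located minimum at B3LYP-D3(BJ)/def2-SVP in the gas phase on the E-alkene path, 27.2 kcal/mol, is higher than that on the Z-alkene path, 21.4 kcal/mol.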